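Look at the step as drawn: `CC[N:4]=[N+:5]=[N-:8].COC[C:7](C)=[CH2:1]>>CC[N:4]1[N:5]=[N:8][CH2:1][C@@:7]1(C)COC`. On the left, `CC[N:4]=[N+:5]=[N-:8]` holds a chain of three nitrogens. N4 carries the ethyl group, N5 stands in the middle with a formal positive charge, and N8 is the end of the chain with a formal negative charge. The other molecule, `COC[C:7](C)=[CH2:1]`, has a carbon-carbon double bond with two unlike ends. C7 carries a methyl group and a methoxymethyl group, so the oxygen of that group stands one carbon away from C7. C1 is a bare methylene end. What has to change on the way to `CC[N:4]1[N:5]=[N:8][CH2:1][C@@:7]1(C)COC`? N4-C7 forms and N8-C1 forms: those are your two new bonds. C7-C1 drops to a single bond. N4-N5 drops to a single bond. As drawn, from left to right, this step is a 1,3-dipolar cycloaddition of an azide to an alkene.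

Where does the calculation come in? The saddle point and the minima on both sides were optimised at B3LYP-D3(BJ)/def2-SVP in the gas phase, and at that saddle point the reacting atoms form a ring of five atoms. Every other level you meet here is a single point on those geometries. So what is open? How high is the barrier at each level, and how far apart do those numbers stand? And how far apart do the two sides of the step lie? Unless something else is named, barriers are counted from the separated molecules and given in electronic energy, in the gas phase, at B3LYP-D3(BJ)/def2-SVP.

Take the four other levels one by one, and look at the shifts alone for now. You start with a change of basis set. Set against B3LYP-D3(BJ)/def2-SVP, B3LYP-D3(BJ)/6-31G(d)//B3LYP-D3(BJ)/def2-SVP moves the barrier, counted from the separated molecules, by 0.6 kcal/mol: the two values count as about the same; both barriers are in electronic energy in the gas phase. Now keep that basis set and change the functional. Set against B3LYP-D3(BJ)/def2-SVP, M06-2X/6-31G(d)//B3LYP-D3(BJ)/def2-SVP raises the barrier, counted from the separated molecules, by 3.8 kcal/mol; both barriers are in electronic energy in the gas phase. Two levels remain, and they share a basis set. Take this one next: set against B3LYP-D3(BJ)/def2-SVP, PBE0-D3(BJ)/def2-TZVP//B3LYP-D3(BJ)/def2-SVP raises the barrier, counted from the separated molecules, by 5.0 kcal/mol; both barriers are in electronic energy in the gas phase. And the last of the four? Set against B3LYP-D3(BJ)/def2-SVP, ωB97X-D/def2-TZVP//B3LYP-D3(BJ)/def2-SVP raises the barrier, counted from the separated molecules, by 9.5 kcal/mol; both barriers are in electronic energy in the gas phase.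

With the shifts in hand, you can ask for the barriers themselves, in the same order of levels. Keeping the structures of the saddle point and of the minima on both sides as B3LYP-D3(BJ)/def2-SVP gave them, the barrier in electronic energy above the separated molecules in the gas phase is 11.0 kcal/mol at B3LYP-D3(BJ)/def2-SVP, 10.4 kcal/mol at B3LYP-D3(BJ)/6-31G(d), 14.8 kcal/mol at M06-2X/6-31G(d), 16.0 kcal/mol at PBE0-D3(BJ)/def2-TZVP and 20.5 kcal/mol at ωB97X-D/def2-TZVP.

Now the reaction energies, level by level in that order once more. For the geometry's own level the calculation has a -29.9 kcal/mol reaction energy in electronic energy between the separate, relaxed molecules of the two sides at B3LYP-D3(BJ)/def2-SVP in the gas phase. Next in line stands a -31.1 kcal/mol reaction energy in electronic energy between the separate, relaxed molecules of the two sides at B3LYP-D3(BJ)/6-31G(d)//B3LYP-D3(BJ)/def2-SVP in the gas phase. Then comes a -37.1 kcal/mol reaction energy in electronic energy between the separate, relaxed molecules of the two sides at M06-2X/6-31G(d)//B3LYP-D3(BJ)/def2-SVP in the gas phase. Behind that you find a -31.1 kcal/mol reaction energy in electronic energy between the separate, relaxed molecules of the two sides at PBE0-D3(BJ)/def2-TZVP//B3LYP-D3(BJ)/def2-SVP in the gas phase. You end on a -29.5 kcal/mol reaction energy in electronic energy between the separate, relaxed molecules of the two sides at ωB97X-D/def2-TZVP//B3LYP-D3(BJ)/def2-SVP in the gas phase.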